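What happens, step by step, when this ketene meets this alkyne?

Good question; let us take it slowly and start at the reactant end of the path, with the structures alone. The reaction as drawn is `O=[C:9]=[C:1](F)F.CCC[C:8]#[C:4]CC>>CCC[C:8]1=[C:4](CC)[C:9](=O)[C:1]1(F)F`.

As drawn, from left to right, this step is a [2+2] cycloaddition of a ketene with an alkyne to a cyclobutenone.

Read the two reactants atom by atom. In the ketene `O=[C:9]=[C:1](F)F`, C9 carries the oxygen and is double-bonded to C1, and C1 bears both fluorines. In the alkyne `CC[C:4]#[C:8]CCC`, C8 and C4 are joined by a triple bond; C8 carries a propyl chain and C4 an ethyl group. Two bonds form: C1-C8 and C9-C4. C1-C9 drops to a single bond, and C4-C8 is a double bond on the product side. The product `CCC[C:8]1=[C:4](CC)[C:9](=O)[C:1]1(F)F` holds a four-membered ring. Going round it from the carbonyl carbon C9, we meet C1 with its fluorines, then C8 with the propyl chain, then C4 with the ethyl group, and C4 is bonded back to C9.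

Two conventions come next, and then we walk the path. Unless something else is named, an energy here is an electronic energy at B3LYP-D3(BJ)/def2-SVP in the gas phase and a barrier is counted from the complex of the two partners. The bond orders are of Wiberg's kind, in the IAO basis.

Take the atom pairs C1 with C8 and C9 with C4 along the computed path: once 1% of the stretch of the path in which the bonds change lies behind, the electronic energy at B3LYP-D3(BJ)/def2-SVP in the gas phase has come to 2.0 kcal/mol above the complex of the two partners; C1-C8 measures 2.95 Å (bond order 0.01), C9-C4 measures 2.40 Å (0.11).

Where does the transition state lie? The transition state is reached at 16% of the stretch of the path in which the bonds change.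

How high does the climb go? The path shows a barrier of 3.9 kcal/mol at B3LYP-D3(BJ)/def2-SVP in the gas phase, in electronic energy, above the complex of the two partners. Beside it stands a barrier of 5.8 kcal/mol at ωB97M-V/def2-TZVP//B3LYP-D3(BJ)/def2-SVP in the gas phase, in electronic energy, above the complex of the two partners.

How far have the two forming bonds come at that point? At the transition state the two forming bonds stand, on average, at 19% of their change in bond order; under 40% counts as early and over 60% as late, so it is early; the per cent of the stretch measures something else, the place on the way.

Which of the two has come further there? C9-C4 is further along than C1-C8 at the transition state.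

And over the whole stretch, do C1-C8 and C9-C4 change together or one after the other? Along the path C9-C4 changes before C1-C8.

Where along the stretch does each bond reach the middle of its change? C9-C4 is half changed at 22% of the stretch of the path in which the bonds change, and C1-C8 is half changed at 69% of that stretch.

Now the shape of the whole route. The path runs in two stages through a single transition state, with no minimum between them.

Turn once more to C1-C8 and C9-C4, the two bonds that close the ring: once 98% of the stretch of the path in which the bonds change lies behind, the electronic energy at B3LYP-D3(BJ)/def2-SVP in the gas phase has come to 35.1 kcal/mol below the complex of the two partners; C1-C8 measures 1.65 Å (bond order 0.88), C9-C4 measures 1.48 Å (0.99).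

At 98% of that stretch the path is not yet at its end: the energy there lies 34.1 kcal/mol above the minimum at the product end of the path. The calculation gives a -69.2 kcal/mol reaction energy at B3LYP-D3(BJ)/def2-SVP in the gas phase, in electronic energy, between the minima at the two ends of the path.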